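Which groups sit on or next to the reacting atoms? The drawing of the step carries them: `C[C@@H:3]1[CH:8]=[C:4](c2ccoc2)[CH2:1][C:6]1=[O:2]>>C/[CH:3]=[CH:8]\[C:4](c1ccoc1)=[CH2:1].[C-:6]#[O+:2]`.

As drawn, from left to right, this step is a cheletropic loss of carbon monoxide from a cyclic ketone to a diene.

What stands on the left? One molecule, a five-membered carbon ring. C6 is the ketone carbon, double-bonded to O2 and flanked by C3 and C1. C3 bears a methyl group and a hydrogen and is a stereocentre; C1 is a methylene group. C4, the ring neighbour of C1, bears a furan ring, attached through a ring carbon that is not bonded to the ring oxygen, and a double bond joins C4 to C8.

Which bonds are gone on the right? C3-C6 breaks and C1-C6 breaks, so C6 keeps O2 as its only partner and the ring is open.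

What stands on the right? Two molecules. One is carbon monoxide, C6 and O2, drawn with a triple bond, a formal negative charge on C6 and a formal positive charge on O2. The other is an open-chain diene, its four carbons in the sequence C3, C8, C4, C1.

Which bonds are new? No two atoms are joined on the right that were apart on the left. C3-C8 rises to a double bond, C4-C1 rises to a double bond, C8-C4 drops to a single bond, and C6-O2 rises to a triple bond.

Where do the groups stand on the diene? The methyl group sits on C3, which is no longer a stereocentre; across C3-C8 it is drawn on the same side as C4. C1 is the terminal methylene group, and the furan ring stands on the inner carbon C4.

Throughout this class one molecule becomes two; energies, geometries and harmonic frequencies alike come from B3LYP-D3(BJ)/def2-SVP, gas phase; each reaction energy is the difference between the separate, relaxed molecules of the two sides: what the product side has, less what the reactant side has; free energies are for ideal gases at 298.15 K, each species at 1 atm. The electronic reaction energy of this step, 33.0 kcal/mol, becomes 17.9 kcal/mol in free energy: the correction amounts to -15.1 kcal/mol. One molecule ends as two, so vibration has turned into free motion: the entropy term alone comes to -12.5 kcal/mol; the rest of the correction, -2.6 kcal/mol, is zero-point energy and thermal enthalpy.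

Over 8,144 computed steps of every class in which one molecule becomes two (up to 24 non-hydrogen atoms), around a median of -15.1 kcal/mol, four in five of the corrections lie from -17.1 kcal/mol to -13.3 kcal/mol; where no class is known, take 15.1 kcal/mol off the electronic reaction energy and keep a margin of 2.0 kcal/mol. The margin is too narrow for some kinds of splitting, though, which take off about 18 kcal/mol. Among 454 counted steps of this class the median correction is -14.8 kcal/mol; -15.3 kcal/mol to -14.1 kcal/mol holds four in five; the step told here stands inside that range. The class's rule gives a further step's reaction energy in free energy as its electronic reaction energy less 14.8 kcal/mol, give or take 0.7 kcal/mol (how far that range reaches from its median); it is the correction's spread that the margin measures: how accurate the reaction energy is at this level is another matter.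

On this step the rule by the count of molecules gives 17.9 kcal/mol, which is the computed value to the tenth. By the class's median, 33.0 kcal/mol less 14.8 kcal/mol, the estimate for this step is 18.2 kcal/mol: a gap of 0.3 kcal/mol to the computed 17.9 kcal/mol, inside the class's margin of 0.7 kcal/mol; here the coarser rule comes nearer. B3LYP-D3(BJ)/def2-SVP puts this step's electronic reaction energy too high: on the same geometries ωB97M-V/def2-TZVP gives +27.5 kcal/mol.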